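`C[C:5]#[N+:2][C-:6](c1ccco1)[CH:1]=[CH2:9]`

A methyl group sits on C5 and a furan ring on C6 in the reactant `C[C:5]#[N+:2][C-:6](c1ccco1)[CH:1]=[CH2:9]`. C6 also carries a vinyl group, with C1 as its inner carbon and C9 as its methylene end. N2 stands between C5 and C6: C5-N2 is drawn as a triple bond and C6-N2 as a single bond, with a formal positive charge on N2 and a formal negative charge on C6. The atoms thus form an open chain that runs C5, N2, C6, C1, C9, and C5 and C9 are its two ends. The product is `C[C:5]1=[N:2][C:6](c2ccco2)=[CH:1][CH2:9]1`. It contains a five-membered ring. As drawn, from left to right, this step is a 1,5-electrocyclisation of a C-vinyl nitrile ylide.

Joining the two ends of the chain closes that ring, and C5-C9 forms as the one new bond. C1-C9 drops to a single bond and C6-C1 rises to a double bond. C5-N2 is drawn as a double bond in the product, and the two formal charges are gone. The ring then holds two double bonds, C5-N2 and C6-C1, and C9 is its one saturated carbon. C1 keeps its one hydrogen and C9 its two. The methyl group stays on C5 and the furan ring stays on C6, and the bonds of the furan ring are drawn alike on both sides.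

Energies are given in electronic energy at B3LYP-D3(BJ)/def2-SVP in the gas phase, unless something else is named, and a barrier is counted from the minimum at the reactant end of the path. Bond orders are Wiberg bond orders in the IAO basis and charges are IAO charges. The path has a single stage.

The atoms to look at along the path are C5 and C9, the ends of the new bond. 24% into the stretch of the path in which the bonds change, the electronic energy at B3LYP-D3(BJ)/def2-SVP in the gas phase stands at 11.1 kcal/mol above the minimum at the reactant end of the path; C5-C9 is 2.54 Å long (bond order 0.23). Where does the transition state lie? The transition state comes at 33% of the stretch of the path in which the bonds change. How far has the bond change come at that point? Judged by how far the bond change has come at the transition state, 25% (under 40% early, over 60% late), the transition state is early; the per cent of the stretch says where it lies on the way, which is another measure. How high is the barrier? The calculation gives a barrier in electronic energy above the minimum at the reactant end of the path at B3LYP-D3(BJ)/def2-SVP in the gas phase that comes to 11.6 kcal/mol. Beside it stands a barrier in electronic energy above the minimum at the reactant end of the path at ωB97M-V/def2-TZVP//B3LYP-D3(BJ)/def2-SVP in the gas phase that comes to 9.0 kcal/mol.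

At what point of the stretch is C5-C9 midway through its change? C5-C9 reaches half of its change at 52% of the stretch of the path in which the bonds change. C5-C9 is then the bond to read again. 96% into the stretch of the path in which the bonds change, the electronic energy at B3LYP-D3(BJ)/def2-SVP in the gas phase stands at 28.9 kcal/mol below the minimum at the reactant end of the path; C5-C9 is 1.70 Å long (bond order 0.94). At 96% of that stretch the path is not yet at its end: the energy there lies 14.4 kcal/mol above the minimum at the product end of the path. The step has a reaction energy in electronic energy between the minima at the two ends of the path at B3LYP-D3(BJ)/def2-SVP in the gas phase that comes to -43.3 kcal/mol. This step's reaction energy is better taken from ωB97M-V/def2-TZVP, which on the same geometries gives -52.7 kcal/mol.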